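Note to self, the structures as drawn: `C[N+:2](C)([O-:6])[CH2:9][CH:5]1CCCC1>>C[N:2](C)[OH:6].C1CC[C:5](=[CH2:9])C1`. N2 carries a formal plus charge and four groups: two methyl groups, O6 with a formal minus charge, and the methylene carbon C9. C9 links N2 to C5, a ring carbon that carries H5 and has two ring methylene neighbours. The ring is an all-carbon cyclopentane. As drawn, from left to right, this step is a Cope elimination.

One molecule goes in and two come out. O6 picks up H5 from C5: H5-O6 forms and H5-C5 breaks. C9-N2 breaks in the same step, and that separates the nitrogen part from the carbon part. Worth keeping in mind that the hydrogen leaves C5 while the nitrogen leaves C9, the carbon next door. C5-C9 rises to a double bond, with C9 now a terminal methylene on the ring. The other product is a neutral hydroxylamine: N2 keeps its two methyl groups and O6, and O6 now bears the former H5. Neither product carries formal charges.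

Counted from the reactant at its lowest located minimum: electronic energies, gas phase, geometries from B3LYP-D3(BJ)/def2-SVP throughout. From B3LYP-D3(BJ)/def2-SVP to B3LYP-D3(BJ)/def2-TZVP this step's barrier goes from 19.1 kcal/mol to 22.7 kcal/mol: by +3.6 kcal/mol. The 58 steps of its class computed alike show +2.9 kcal/mol in the median for that change, eight of ten between +1.7 kcal/mol and +3.7 kcal/mol: this step lies inside that span. For a next step computed alike expect the barrier at B3LYP-D3(BJ)/def2-TZVP within 1.2 kcal/mol of its barrier at B3LYP-D3(BJ)/def2-SVP plus the class's median: in the class itself that held for eight of ten or more of the steps. Taken as it is, this step's barrier at B3LYP-D3(BJ)/def2-SVP misses the one at B3LYP-D3(BJ)/def2-TZVP by 3.6 kcal/mol; the class's median added gives a sum of 22.0 kcal/mol, 0.7 kcal/mol away: within the allowance. This step is one of the 58 steps counted.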